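`C/[N+:5]([CH2-:3])=[CH:2]\C#N.CC(=O)N[CH:4]=[CH2:7]>>CC(=O)N[C@H:4]1[CH2:3][N:5](C)[C@@H:2](C#N)[CH2:7]1`

`C/[N+:5]([CH2-:3])=[CH:2]\C#N.CC(C)(C)[CH:4]=[CH2:7]>>CC(C)(C)[C@@H:4]1[CH2:3][N:5](C)[C@H:2](C#N)[CH2:7]1`

As drawn, from left to right, either reaction is a 1,3-dipolar cycloaddition of an azomethine ylide to an alkene.

Same in the acetamido member and the tert-butyl member: the dipole. C3 is a methylene end with the formal negative charge, N5 has the formal positive charge and a methyl group, and C2 is double-bonded to N5 and has a cyano group and one hydrogen. The alkene's C7 end is also the same in both, a bare methylene double-bonded to C4. Bond changes, once for both reactions: C2-C7 forms and C3-C4 forms, so the two ends of the dipole close onto the two alkene carbons. No bond breaks. C7-C4 and C2-N5 each drop to a single bond. The one thing changed is the group on C4. In the acetamido member, C4 has the acetamido group, attached through its nitrogen, with the carbonyl and its methyl beyond that nitrogen. In the tert-butyl member, C4 has the tert-butyl group, attached through its central carbon. Either way the group sits directly on a reacting atom, an end of the new C3-C4 bond. Each product is a saturated five-membered ring with one nitrogen. Going round it: N5, C2, C7, C4, C3, back to N5. The methyl stays on N5, the cyano group on C2, the varied group on C4.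

For either member a barrier is the height above the separated molecules; the geometries come from B3LYP-D3(BJ)/def2-SVP for both levels; the kind of energy and the medium stay the same throughout: electronic energy, in the gas phase; gaps of 1.0 kcal/mol or less are left uncalled. The members are compared by their endo transition states, and the exo ones are left out. At M06-2X/def2-TZVP, the acetamido member has a barrier of 2.9 kcal/mol and the tert-butyl member one of 6.1 kcal/mol; the gap is 3.2 kcal/mol, and the lower barrier is the acetamido member's. The acetamido member comes to a barrier of 2.5 kcal/mol at ωB97M-V/def2-TZVP, the tert-butyl member to one of 5.6 kcal/mol; the acetamido member's is the lower by 3.1 kcal/mol. The change from M06-2X/def2-TZVP to ωB97M-V/def2-TZVP moves the acetamido member's barrier by -0.4 kcal/mol and the tert-butyl member's by -0.5 kcal/mol; the gap between the two, counted as the tert-butyl member's barrier less the acetamido member's, changes from +3.2 kcal/mol to +3.1 kcal/mol, by 0.1 kcal/mol. Among 93 counted pairs that 110 reactions of the class form, the same change of level moves a barrier by 0.2 kcal/mol in the median and a pair's gap by 0.2 kcal/mol, sizes without sign; eight of ten gaps move by 0.4 kcal/mol or less; 60 of the pairs have a gap that is called at M06-2X/def2-TZVP: at ωB97M-V/def2-TZVP the order is kept in 56 of these, turned round in none and too close to call in 4; this pair is among those counted. For a further pair of this class, the gap at M06-2X/def2-TZVP carries over to ωB97M-V/def2-TZVP as it is, within 0.4 kcal/mol in eight cases of ten; a barrier by itself moves by 0.2 kcal/mol in the median, no further than a gap (0.2 kcal/mol); these numbers leave aside how near either level comes to the truth. Here the gap moves by 0.1 kcal/mol, which is within the allowance of 0.4 kcal/mol; the acetamido member has the lower barrier at M06-2X/def2-TZVP and at ωB97M-V/def2-TZVP alike: the order holds.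

How often such an estimate holds was counted on some computed cases of the class; for further cases it may hold less often.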